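The allyl member: `C=CC[N:7]=[N+:9]=[N-:4].c1coc(C[C:3]#[CH:5])n1>>C=CC[n:7]1[n:9][n:4][cH:5][c:3]1Cc1ncco1`. The methyl member: `C[N:7]=[N+:9]=[N-:4].c1coc(C[C:3]#[CH:5])n1>>C[n:7]1[n:9][n:4][cH:5][c:3]1Cc1ncco1`. Each of the two reactions drawn here, read from left to right, is a 1,3-dipolar cycloaddition of an azide to an alkyne.

The allyl member and the methyl member differ at one place, the group on N7: an allyl group in the first and a methyl group in the second. Each azide is an unbranched chain of three nitrogens, N7, N9 and N4, with the group on the end atom N7 and with N4 as the unsubstituted end; N9 carries the formal positive charge and N4 the formal negative charge. The partner is the same in both members: a terminal alkyne whose carbon C5 carries a hydrogen and whose carbon C3 carries a methylene group, joined to an oxazole ring at the carbon between the ring oxygen and the ring nitrogen. Two bonds form, N7-C3 and N4-C5, and no bond is drawn as breaking. C3-C5, a triple bond in the alkyne, is a double bond in the product as drawn. The varied group sits directly on N7, an atom that gains a bond. Each product is a five-membered triazole ring of N7, N9, N4, C5 and C3. In it N7 bears the allyl or the methyl group, C3 bears the methylene link to the oxazole, and C5 keeps its hydrogen.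

The geometries come from the gas phase for both media; the kind of energy and the level stay the same throughout: electronic energy, at B3LYP-D3(BJ)/def2-SVP; gaps of 1.0 kcal/mol or less are left uncalled; both members' barriers are counted from the separated molecules. The barriers in the gas phase are 9.2 kcal/mol for the allyl member and 10.9 kcal/mol for the methyl member; between the two lies a gap of 1.7 kcal/mol, the allyl member being the lower. In a conductor-like polarizable continuum model of toluene one finds a barrier of 11.0 kcal/mol for the allyl member and of 12.6 kcal/mol for the methyl member; between the two lies a gap of 1.6 kcal/mol, the allyl member being the lower. With the change of medium the allyl member's barrier moves by +1.8 kcal/mol and the methyl member's by +1.7 kcal/mol; taken as the methyl member's barrier less the allyl member's, the gap is +1.7 kcal/mol in the gas phase and +1.6 kcal/mol in the conductor-like model of toluene, a move of 0.1 kcal/mol. Across 420 counted pairs of 327 reactions in this class, by size, the median move is 1.2 kcal/mol for a barrier and 0.2 kcal/mol for a gap, and eight gaps of ten move by 0.5 kcal/mol or less; 226 of the pairs have a gap that is called in the gas phase: in the conductor-like model of toluene the order is kept in 201 of these, turned round in none and too close to call in 25; this pair is one of those counted. Turning to a further pair of the class, take the gap in the gas phase as the estimate of the gap in the conductor-like model of toluene, usually to within 0.5 kcal/mol; a single barrier is another matter: its median move, 1.2 kcal/mol, is at least twice the gap's, 0.2 kcal/mol; what is counted is what the change of medium does to a pair's gap, not the error of the continuum model. Worked on this pair: a move of 0.1 kcal/mol, within the allowance of 0.5 kcal/mol; the allyl member has the lower barrier in the gas phase and in the conductor-like model of toluene alike: the order holds.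

How often such an estimate holds was counted on some computed cases of the class; for further cases it may hold less often.

Outside that comparison, on the same geometries, the more reliable ωB97M-V/def2-TZVP gives gas-phase barriers of 16.5 kcal/mol for the allyl member and 17.6 kcal/mol for the methyl member.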